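Pentafluorophenyl member: `Fc1c(F)c(F)c([N:5]=[N+:7]=[N-:4])c(F)c1F.C[C:6](C)=[CH2:1]>>C[C:6]1(C)[N:4]=[N:7][N:5](c2c(F)c(F)c(F)c(F)c2F)[CH2:1]1`

Methyl member: `C[N:5]=[N+:7]=[N-:4].C[C:6](C)=[CH2:1]>>C[N:5]1[N:7]=[N:4][C:6](C)(C)[CH2:1]1`

The pair shown is made of two reactions of a single class: from left to right as drawn, a 1,3-dipolar cycloaddition of an azide to an alkene each time.

The single change between the two structures is the group on N5: a pentafluorophenyl group in the pentafluorophenyl member, a methyl group in the methyl member. On the left-hand side of each reaction stand two molecules. One is an azide, the unbranched chain N5, N7, N4 of three nitrogen atoms joined by double bonds, with a formal positive charge on N7 and a formal negative charge on N4. The other is an alkene, in which a double bond C1-C6 joins the methylene end C1 to C6, and C6 bears two methyl groups. On the right-hand side of each reaction stands one molecule, a five-membered ring of the atoms N5, N7, N4, C6 and C1. Two bonds stand there that the left-hand side lacks: N5-C1 forms and N4-C6 forms. N5-N7 drops to a single bond, and C1-C6 drops to a single bond. The formal charges on N7 and N4 are gone. The changed group sits directly on N5, an atom whose bonds change, on both sides of the reaction: on the left-hand side N5 is the end of the azide chain, and on the right-hand side it is the ring atom bonded to N7 and C1. In the pentafluorophenyl member a carbon of a six-membered carbon ring is the atom bonded to N5, and the five fluorine atoms stand further off, one on each remaining ring carbon. In the methyl member the bond to N5 comes from the single carbon of the group.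

Lower means further towards the negative; at 1.0 kcal/mol or less apart, two reaction energies are too close to call; for both members the reaction energy is taken between the separate, relaxed molecules of the two sides, right-hand side less left-hand side; the four numbers rest on the structures optimised at B3LYP-D3(BJ)/def2-SVP; gas phase and electronic energy are common to the four reaction energies.

The pentafluorophenyl member's reaction energy at B3LYP/def2-SVP amounts to -21.0 kcal/mol, the methyl member's to -23.0 kcal/mol: the methyl member is lower in reaction energy by 2.0 kcal/mol.

At B3LYP-D3(BJ)/def2-SVP the pentafluorophenyl member shows a reaction energy of -27.9 kcal/mol, the methyl member one of -29.0 kcal/mol; the difference comes to 1.1 kcal/mol, and the lower value belongs to the methyl member.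

The difference, the methyl member's reaction energy less the pentafluorophenyl member's, is itself a reaction energy: that of a formal exchange, the methyl member's reaction run forwards and the pentafluorophenyl member's run backwards.

On going from B3LYP/def2-SVP to B3LYP-D3(BJ)/def2-SVP the reaction energy of the pentafluorophenyl member shifts by -6.9 kcal/mol, the one of the methyl member by -6.0 kcal/mol; with its sign, the difference is -2.0 kcal/mol before and -1.1 kcal/mol after the change, 0.9 kcal/mol apart.

Within the class (490 counted pairs from 505 reactions), this change of level shifts a reaction energy by 7.2 kcal/mol and the difference within a pair by 0.7 kcal/mol, median sizes; in eight pairs out of ten the difference changes by at most 1.2 kcal/mol; a lower member is named at B3LYP/def2-SVP in 353 pairs; at B3LYP-D3(BJ)/def2-SVP that member stays lower in 310, gives way in none, and the call is too close in 43; this pair was itself counted.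

For one more pair from the class, take the difference at B3LYP-D3(BJ)/def2-SVP to be its value at B3LYP/def2-SVP: within 1.2 kcal/mol of that value eight times out of ten; of the 353 ranked pairs the ranking survives in 310; for a single reaction energy the median shift is 7.2 kcal/mol, two times the difference's 0.7 kcal/mol or more; agreement between the two settings is counted; the accuracy of either level is a separate matter.

This pair: a change of 0.9 kcal/mol in the difference, within the 1.2 kcal/mol that covers eight pairs in ten; at B3LYP/def2-SVP as at B3LYP-D3(BJ)/def2-SVP, the lower reaction energy belongs to the methyl member.

How often such an estimate holds was counted on some computed cases of the class; for further cases it may hold less often.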